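Two bonds have to be made, and you can read them straight off this drawing: `CCC(=O)[N-:4][N+:5](C)=[CH2:6].COC[C:3]#[CH:8]>>CCC(=O)[N:4]1[N:5](C)[CH2:6][CH:8]=[C:3]1COC`. C6-C8 forms, joining the methylene end of the first molecule to the terminal carbon of the second. N4-C3 forms, joining the acylated nitrogen to the alkyne carbon that bears the methoxymethyl group. And what has to give way? Nothing is cut outright, but look at the old bonds: C6-N5 drops to a single bond, and C8-C3 goes from a triple bond to a double bond. Now count the formal charges. N4 carries the minus and N5 the plus, and in the product both atoms are neutral. A five-membered ring closes, with the propanoyl group on N4 and the methoxymethyl group on C3. The step drawn here, read from left to right, is a 1,3-dipolar cycloaddition of an azomethine imine to an alkyne.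

The calculation located the saddle point of this step, and the minima on both sides, at B3LYP-D3(BJ)/def2-SVP in the gas phase. Every other level you will meet today is a single point on those geometries. So what should you ask? How high is the barrier at the level of the optimisation? And what does each other level give for this same saddle point?

What follows is electronic energy at B3LYP-D3(BJ)/def2-SVP in the gas phase, with each barrier counted from the separated molecules, wherever nothing else is named. For this saddle point you get a 6.4 kcal/mol barrier above the separated molecules, in electronic energy at B3LYP-D3(BJ)/def2-SVP in the gas phase. Stay on those geometries and swap the basis set, and you get a 5.4 kcal/mol barrier above the separated molecules, in electronic energy at B3LYP-D3(BJ)/6-31G(d)//B3LYP-D3(BJ)/def2-SVP in the gas phase. Return to the basis set of the optimisation and take another functional, and you have a 9.2 kcal/mol barrier above the separated molecules, in electronic energy at ωB97X-D/def2-SVP//B3LYP-D3(BJ)/def2-SVP in the gas phase. With a triple-zeta basis set you meet an 11.6 kcal/mol barrier above the separated molecules, in electronic energy at ωB97M-V/def2-TZVP//B3LYP-D3(BJ)/def2-SVP in the gas phase. The last single point, on that basis set as well, is a 12.3 kcal/mol barrier above the separated molecules, in electronic energy at M06-2X/def2-TZVP//B3LYP-D3(BJ)/def2-SVP in the gas phase.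

What about the far end of the step, the product against the two starting molecules? Take the levels in the same order. The optimisation level gives a reaction energy of -67.0 kcal/mol between the separate, relaxed molecules of the two sides, in electronic energy at B3LYP-D3(BJ)/def2-SVP in the gas phase. The swapped basis set gives a reaction energy of -66.7 kcal/mol between the separate, relaxed molecules of the two sides, in electronic energy at B3LYP-D3(BJ)/6-31G(d)//B3LYP-D3(BJ)/def2-SVP in the gas phase. Next stands a reaction energy of -73.7 kcal/mol between the separate, relaxed molecules of the two sides, in electronic energy at ωB97X-D/def2-SVP//B3LYP-D3(BJ)/def2-SVP in the gas phase. The triple-zeta single points give a reaction energy of -65.4 kcal/mol between the separate, relaxed molecules of the two sides, in electronic energy at ωB97M-V/def2-TZVP//B3LYP-D3(BJ)/def2-SVP in the gas phase. Beside it you have a reaction energy of -62.5 kcal/mol between the separate, relaxed molecules of the two sides, in electronic energy at M06-2X/def2-TZVP//B3LYP-D3(BJ)/def2-SVP in the gas phase.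

Back to the barrier: how far does each level with another functional stand from the level of the optimisation? Take these three in the order you met them. On the shared basis set, set against B3LYP-D3(BJ)/def2-SVP, ωB97X-D/def2-SVP//B3LYP-D3(BJ)/def2-SVP raises the barrier, counted from the separated molecules, by 2.8 kcal/mol; both barriers are in electronic energy in the gas phase. With the triple-zeta basis set, set against B3LYP-D3(BJ)/def2-SVP, ωB97M-V/def2-TZVP//B3LYP-D3(BJ)/def2-SVP raises the barrier, counted from the separated molecules, by 5.2 kcal/mol; both barriers are in electronic energy in the gas phase. And for the last of the three, set against B3LYP-D3(BJ)/def2-SVP, M06-2X/def2-TZVP//B3LYP-D3(BJ)/def2-SVP raises the barrier, counted from the separated molecules, by 5.9 kcal/mol; both barriers are in electronic energy in the gas phase.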